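`C[NH:5][CH3:9].C/[N:4]=[CH:8]/N`

The bonds to be made and broken, C8-N5, N4-C9 and C9-N5, are those of `C[NH:5][CH3:9].C/[N:4]=[CH:8]/N>>C[N:4]([C@H:8](N)[NH:5]C)[CH3:9]`. Steps of two public data sets, computed anew, with the same pattern of forming, breaking and order-changing bonds between the same elements make up its class.

What are the two molecules? One is dimethylamine, `C[NH:5][CH3:9]`. Its nitrogen, N5, carries one hydrogen and two methyl groups, and the carbon of one of these methyl groups is C9. The other, `C/[N:4]=[CH:8]/N`, is a formamidine. Its N4 carries a methyl group and is doubly bonded to C8, and C8 carries one hydrogen and an amino group. Both molecules are neutral and open-chain as drawn.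

Which atoms does each change join? C8-N5 forms between the nitrogen of the amine and the central carbon of the formamidine. N4-C9 forms between the doubly bonded nitrogen of the formamidine and a methyl carbon of the amine. C9-N5 breaks, so that methyl group passes from N5 to N4. C8-N4 drops to a single bond. All of these changes belong to one step.

What shape do the reacting atoms take on the way? At the saddle point, N4, C8, N5 and C9 form a ring of four atoms.

What is new in the product, `C[NH:5][C@@H:8](N)[N:4](C)[CH3:9]`? N4 now bears two methyl groups and C8. N5 bears its remaining methyl group, its hydrogen and C8. C8 bears one hydrogen, the amino group, N4 and N5, and it is drawn as a stereocentre of one defined configuration.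

Electronic energies in the gas phase, barriers from the separated molecules; both levels on geometries from B3LYP-D3(BJ)/def2-SVP. The barrier of this step: 81.2 kcal/mol at M06-2X/def2-TZVP; 79.4 kcal/mol at ωB97M-V/def2-TZVP; the move, -1.8 kcal/mol. Eight of ten of the 106 steps of its class computed alike show a move between -1.7 kcal/mol and 0.0 kcal/mol, with a median of -0.8 kcal/mol: this step lies under the lower end of that span. For a next step of this class computed alike: add the class's median to the barrier at M06-2X/def2-TZVP and allow for 0.9 kcal/mol: in eight of ten or more of these steps the sum lay that near the barrier at ωB97M-V/def2-TZVP. This step's own sum, 80.4 kcal/mol, misses its barrier at ωB97M-V/def2-TZVP by 1.0 kcal/mol: more than the allowance; with nothing added the two barriers lie 1.8 kcal/mol apart; this step is one of the 106 steps counted.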